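An acyl azide group and a dimethyl acetal group stand at the two ends of the carbon chain on the left of `COC(C[CH2:8][C:3](=O)[N:6]=[N+:1]=[N-:7])OC>>COC(C[CH2:8][N:6]=[C:3]=O)OC.[N:1]#[N:7]`. As drawn, from left to right, this step is a Curtius rearrangement. The carbonyl carbon C3 carries three neighbours: the carbonyl oxygen, the methylene carbon C8 and the azide nitrogen N6. The azide group is a chain of three nitrogens, N6, N1 and N7, drawn with a formal positive charge on N1 and a formal negative charge on N7, and the molecule as a whole is neutral. N6 is joined to C3 by a single bond and to N1 by a double bond, and N1 is joined to N7 by a double bond. C8 bears two hydrogens, and its other neighbour is a second methylene carbon, which is joined to the acetal carbon with its two methoxy groups and one hydrogen. Five bonds change in this step. C8-C3 breaks and C8-N6 forms, so the alkyl chain passes from carbon to nitrogen. N6-N1 breaks, and N1 and N7 leave as a separate molecule, `[N:1]#[N:7]`, in which N1-N7 is a triple bond. C3-N6 rises to a double bond. The organic product `COC(C[CH2:8][N:6]=[C:3]=O)OC` is an isocyanate: C3 now bears N6 and the oxygen, each by a double bond, and N6 bears C3 and C8. The acetal group stays as drawn in the reactant. Gas phase, electronic energies, barriers from the reactant at its lowest located minimum; the geometries come from B3LYP-D3(BJ)/def2-SVP. Between B3LYP/def2-SVP and B3LYP-D3(BJ)/def2-SVP this step's barrier moves by -0.3 kcal/mol: from 36.3 kcal/mol to 36.0 kcal/mol. Over 203 steps of the class, computed alike, that change has a median of +0.3 kcal/mol; its middle eight tenths run from -0.2 kcal/mol to +0.6 kcal/mol: this step lies under the lower end of that span. A small median move, +0.3 kcal/mol: on a next step of this class computed alike allow for 0.5 kcal/mol around the barrier at B3LYP/def2-SVP with the median added: so near the sum came to the barrier at B3LYP-D3(BJ)/def2-SVP in eight of ten or more of these steps. On this step itself 36.3 kcal/mol with the median added gives 36.6 kcal/mol, 0.6 kcal/mol from the 36.0 kcal/mol at B3LYP-D3(BJ)/def2-SVP: outside that allowance. This step's barrier is better taken from ωB97M-V/def2-TZVP, which on the same geometries gives 27.5 kcal/mol.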